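How high is the barrier when this ring ketone gives up carbon monoxide, and what does its transition state look like?

Let us start with a forecaster's first thought on seeing the structures: the carbonyl carbon should be the atom on which everything turns. Here is the step as drawn: `C[Si](C)(C)C[C:7]1=[CH:4][C@@H:3](C)[C:9](=[O:2])[CH2:5]1>>C[Si](C)(C)C[C:7](/[CH:4]=[CH:3]/C)=[CH2:5].[C-:9]#[O+:2]`. Take the left side slowly. The ring has five atoms: C3, C4, C7, C5 and C9. C9 carries the oxygen O2 and is bonded to C3 and to C5. C3 bears a methyl group, C7 bears a trimethylsilylmethyl group, and C4 and C7 share the ring double bond. Now look at the right side. C3-C9 and C5-C9 are gone, and C9 has left with O2 as carbon monoxide, with C9-O2 rising to a triple bond. The four remaining ring carbons make up a diene: C3-C4 rises to a double bond, C7-C5 rises to a double bond, and C4-C7 drops to a single bond.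

The step drawn here, read from left to right, is a cheletropic loss of carbon monoxide from a cyclic ketone to a diene.

What can be reasoned from the drawing alone? The forecaster reasoned that two strong carbon-carbon bonds would have to stretch before the conjugation of the diene and the strong triple bond of carbon monoxide could pay that back. It judged that the methyl group and the silylmethyl group would help only a little. The forecaster concluded that the two stretching bonds should set the height of the barrier.

The same reasoning went on to the geometry. The forecaster expected both distances to sit beyond a normal single bond and short of full separation. It argued that C3-C9 should stretch further than C5-C9 because substitution at C3 should better support the electron deficiency of a lengthening bond. The forecaster pictured a central transition state because the step should cost energy and the ring should have to open before carbon monoxide could detach.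

Now we can go to the calculation and take one question at a time. What follows is electronic energy at ωB97M-V/def2-TZVP on geometries from B3LYP-D3(BJ)/def2-SVP in the gas phase wherever nothing else is named, with each barrier counted from the reactant at its lowest located minimum. The whole step comes out at a reaction energy of 24.2 kcal/mol in electronic energy between the separate, relaxed molecules of the two sides at ωB97M-V/def2-TZVP//B3LYP-D3(BJ)/def2-SVP in the gas phase. For the climb itself, the barrier in electronic energy above the reactant at its lowest located minimum in the gas phase, always with the saddle point and the minima on both sides as optimised at B3LYP-D3(BJ)/def2-SVP, comes to 50.6 kcal/mol at B3LYP-D3(BJ)/def2-SVP, 47.8 kcal/mol at B3LYP-D3(BJ)/def2-TZVP, 51.9 kcal/mol at M06-2X/6-311+G(d,p), 56.5 kcal/mol at ωB97X-D/def2-TZVP and 54.5 kcal/mol at ωB97M-V/def2-TZVP. The blind forecast of 45.0 kcal/mol for the barrier in electronic energy above the reactant at its lowest located minimum at ωB97M-V/def2-TZVP//B3LYP-D3(BJ)/def2-SVP in the gas phase was 9.5 kcal/mol too low.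

Next come the two breaking bonds, one at a time. The optimised structures place C3-C9 at 1.54 Å at the reactant end of the path and C3-C9 at 2.14 Å at the transition state. The forecast of 2.25 Å for C3-C9 was 0.11 Å too long, which counts as a hit. On the other side of the carbonyl carbon, the same two points of the path have C5-C9 at 1.53 Å at the reactant end of the path and C5-C9 at 2.09 Å at the transition state. The forecast of 2.10 Å for C5-C9 was 0.01 Å too long, which counts as a hit. Set side by side, C5-C9 at the transition state, 2.09 Å, is shorter than C3-C9, 2.14 Å.

Lengths alone leave open how far each bond has travelled, so we need one more measure. Bond orders are Wiberg bond orders in the IAO basis and charges are IAO charges, at B3LYP-D3(BJ)/def2-SVP. The two breaking bonds carry a bond order of 0.39 for C3-C9 at the transition state and a bond order of 0.43 for C5-C9. The three bonds of the carbon chain that becomes the diene carry a bond order of 1.40 for C3-C4, a bond order of 1.37 for C7-C5 and a bond order of 1.39 for C4-C7. The departing carbonyl group has a bond order of 2.20 for C9-O2. Its carbon carries a charge of 0.39 e on C9 at the reactant end of the path and a charge of 0.19 e on C9 at the transition state.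

Last comes the shape of the whole event. Along the path the bonds change in one stage. C3-C9 has covered 59% of the way to its product bond order at the transition state, and C5-C9 has covered 56% of the way to its product bond order. The two breaking bonds have made 57% of their change in bond order on average. The step reaches a synchronicity of 0.97 at the transition state. C3-C9 and C5-C9 are about equally far along at the transition state. The blind forecast that the transition state would be central holds: the saddle point is central.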